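`C/[N+:6]([CH2-:9])=[CH:1]/C.CC(=O)OCC[C:2]#[CH:4]`

Five atoms make up the ring in which the bonds change: C1, N6 and C9 from one partner, C2 and C4 from the other. The reaction as drawn is `C/[N+:6]([CH2-:9])=[CH:1]/C.CC(=O)OCC[C:2]#[CH:4]>>CC(=O)OCC[C:2]1=[CH:4][C@@H:1](C)[N:6](C)[CH2:9]1`. The step drawn here, read from left to right, is a 1,3-dipolar cycloaddition of an azomethine ylide to an alkyne.

In the ylide, `[CH2-:9]/[N+:6](C)=[CH:1]\C`, N6 carries the formal plus charge and a methyl group. C9 is a methylene end with the formal minus charge, bonded to N6. C1 is joined to N6 by a double bond and bears a methyl group of its own. The alkyne, `[CH:4]#[C:2]CCOC(C)=O`, has a hydrogen on C4. C2 carries a two-carbon chain, and that chain ends at the oxygen of the acetate ester group.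

Each outer atom of the ylide, C1 and C9, takes one alkyne carbon. Two bonds form: C1-C4 and C9-C2. C1-N6 drops to a single bond. C4-C2 is a triple bond on the left and a double bond on the right. The drawn product is `CC(=O)OCC[C:2]1=[CH:4][C@@H:1](C)[N:6](C)[CH2:9]1`, and its ring runs from N6 through C1, C4, C2 and C9 back to N6. The ester chain stays on C2, outside that ring.

What is open from the drawing is the height of the barrier, the place of the transition state and the order of the two new bonds.

Here the level is B3LYP-D3(BJ)/def2-SVP in the gas phase, energies are told in electronic energy and a barrier is measured from the complex of the two partners, save where something else is named. The bond orders are of Wiberg's kind, in the IAO basis and the charges are IAO charges.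

Look at the pairs C1 with C4 and C9 with C2, the atoms of the two new bonds: once 1% of the stretch of the path in which the bonds change lies behind, the electronic energy at B3LYP-D3(BJ)/def2-SVP in the gas phase has come to 2.8 kcal/mol above the complex of the two partners; C1-C4 measures 2.77 Å (bond order 0.07), C9-C2 measures 2.83 Å (0.07).

How high is the top of the climb? The calculation gives a barrier of 5.7 kcal/mol in electronic energy above the complex of the two partners at B3LYP-D3(BJ)/def2-SVP in the gas phase. Beside it stands a barrier of 7.1 kcal/mol in electronic energy above the complex of the two partners at ωB97M-V/def2-TZVP//B3LYP-D3(BJ)/def2-SVP in the gas phase.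

And where on the way does the transition state lie? The transition state comes at 28% of the stretch of the path in which the bonds change. Judged by how far the bond changes have come at the transition state, 21% on average (under 40% early, over 60% late), the transition state is early; the per cent of the stretch says where it lies on the way, which is another measure.

Which of the two new bonds, C1-C4 or C9-C2, has come further there? At the transition state, C9-C2 and C1-C4 are about equally far along.

Do C1-C4 and C9-C2 change together or one after the other? Along the path C9-C2 and C1-C4 change together. The path has a single stage.

C1 and C4 are the atoms to look at again, with C9 and C2: once 74% of the stretch of the path in which the bonds change lies behind, the electronic energy at B3LYP-D3(BJ)/def2-SVP in the gas phase has come to 29.6 kcal/mol below the complex of the two partners; C1-C4 measures 1.91 Å (bond order 0.79), C9-C2 measures 1.88 Å (0.81).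

The path goes on beyond the point at 74% of that stretch: the energy there is still 47.3 kcal/mol above the minimum at the product end of the path. In the calculation the step has a reaction energy of -76.9 kcal/mol in electronic energy between the minima at the two ends of the path at B3LYP-D3(BJ)/def2-SVP in the gas phase.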